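The reaction `CO/[C:8](=[CH:9]\COC[CH:3]=[CH2:7])[CH:1]=[CH2:5]>>CO[C:8]1=[CH:1][CH2:5][CH2:7][C@H:3]2COC[C@@H:9]21` places a methoxy group on C8, which stands between C9 and C1. A chain of methylene, oxygen and methylene links C9 to C3. C5 and C7 are methylene ends, and C3 has no substituent beyond that chain. Two bonds form, C9-C3 and C5-C7. In the same step C8-C1 rises to a double bond, while C9-C8, C1-C5 and C3-C7 each drop to a single bond. The product as drawn has a six-membered ring fused to a five-membered ring that holds the oxygen.

The step drawn here, read from left to right, is an intramolecular Diels-Alder reaction.

From the structures one would expect weak electronic help, since the alkene at C3 and C7 carries no activating group to pair with the methoxy diene. The forecaster reasoned that the barrier should resemble that of an ordinary unpolarized cycloaddition. The forecaster thought the short tether would hold the two ends near each other, but it would also force C9 to bend toward C3. It reasoned that a trans arrangement would be more twisted than the cis alternative and should sit somewhat higher. The forecaster judged that the reaction should be clearly downhill, though short of the maximum. It expected the trans-fused rings and the lost conjugation of the methoxy diene to eat part of the gain from the new bonds.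

Here the level is ωB97M-V/def2-TZVP//B3LYP-D3(BJ)/def2-SVP in the gas phase, energies are told in electronic energy and a barrier is measured from the reactant at its lowest located minimum, save where something else is named. For the saddle point with a trans ring fusion, the calculation finds a 25.6 kcal/mol barrier above the reactant at its lowest located minimum, in electronic energy at ωB97M-V/def2-TZVP//B3LYP-D3(BJ)/def2-SVP in the gas phase. On the height of this climb, the blind forecast of 25.0 kcal/mol for the barrier in electronic energy above the reactant at its lowest located minimum at ωB97M-V/def2-TZVP//B3LYP-D3(BJ)/def2-SVP in the gas phase proved 0.6 kcal/mol too low, which counts as a hit.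

One saddle point can still carry several barrier heights. With the saddle point and the minima on both sides kept as optimised at B3LYP-D3(BJ)/def2-SVP, the barrier in electronic energy above the reactant at its lowest located minimum in the gas phase comes to 19.9 kcal/mol at B3LYP-D3(BJ)/def2-SVP, 23.2 kcal/mol at M06-2X/6-31G(d), 25.3 kcal/mol at M06-2X/def2-TZVP, 26.4 kcal/mol at ωB97X-D/def2-TZVP and 25.6 kcal/mol at ωB97M-V/def2-TZVP. Three of these values also stand as shifts from the level on which the geometries were optimised. First, set against B3LYP-D3(BJ)/def2-SVP, M06-2X/6-31G(d)//B3LYP-D3(BJ)/def2-SVP raises the barrier, counted from the reactant at its lowest located minimum, by 3.3 kcal/mol; both barriers are in electronic energy in the gas phase. Next, set against B3LYP-D3(BJ)/def2-SVP, M06-2X/def2-TZVP//B3LYP-D3(BJ)/def2-SVP raises the barrier, counted from the reactant at its lowest located minimum, by 5.4 kcal/mol; both barriers are in electronic energy in the gas phase. Finally, set against B3LYP-D3(BJ)/def2-SVP, ωB97X-D/def2-TZVP//B3LYP-D3(BJ)/def2-SVP raises the barrier, counted from the reactant at its lowest located minimum, by 6.5 kcal/mol; both barriers are in electronic energy in the gas phase.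

The step ends with a -44.2 kcal/mol reaction energy between the minima at the two ends of the path, in electronic energy at ωB97M-V/def2-TZVP//B3LYP-D3(BJ)/def2-SVP in the gas phase. The same path also has a -41.1 kcal/mol reaction energy between the minima at the two ends of the path, in electronic energy at B3LYP-D3(BJ)/def2-SVP in the gas phase. The calculation gives a -41.6 kcal/mol reaction energy between the reactant and the product, each at its lowest located minimum, in electronic energy at ωB97M-V/def2-TZVP//B3LYP-D3(BJ)/def2-SVP in the gas phase. The blind forecast of -28.0 kcal/mol for the reaction energy in electronic energy between the reactant and the product, each at its lowest located minimum at ωB97M-V/def2-TZVP//B3LYP-D3(BJ)/def2-SVP in the gas phase proved 13.6 kcal/mol too high.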